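`c1ccc(O[C:4]([CH:1]=[C:5]=[O:9])=[O:2])cc1.FC(F)C[CH:8]=[O:10]>>FC(F)C[C@@H:8]1[O:2][C:4](Oc2ccccc2)=[CH:1][C:5](=[O:9])[O:10]1`

`FC(F)(F)[C:4]([CH:1]=[C:5]=[O:9])=[O:2].FC(F)C[CH:8]=[O:10]>>FC(F)C[C@H:8]1[O:2][C:4](C(F)(F)F)=[CH:1][C:5](=[O:9])[O:10]1`

The two reactions shown share their class: either one, taken from left to right as drawn, is a [4+2] cycloaddition of an alpha-oxoketene with a carbonyl compound to a 1,3-dioxin-4-one.

One group separates the two reactions: on C4, the phenoxy member carries a phenoxy group, bound through its oxygen, and the trifluoromethyl member a trifluoromethyl group, bound through its carbon. The left-hand side of each reaction holds two molecules. In the alpha-oxoketene, the chain of O9, C5 and C1 is joined through C1 to C4, and C4 also bears the carbonyl oxygen O2. The other molecule, the same in both members, is an aldehyde, with O10 on its carbonyl carbon C8 and a difluoroethyl chain on that carbon as well. The right-hand side of each reaction holds one molecule with a six-membered ring, which runs through C8, O2, C4, C1, C5 and O10.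

This ring contains two bonds that the left-hand side lacks: O2-C8 forms, and C5-O10 forms. No pair of atoms bonded on the left-hand side is parted on the right-hand side. O2-C4 drops to a single bond, C1-C5 drops to a single bond, and C8-O10 drops to a single bond, while C4-C1 rises to a double bond. On each side, the changed group sits directly on C4, an atom whose bonds change, and one bond from O2 and from C1. The two new bonds lie further off, as C4 is an end of neither.

Right-hand side less left-hand side, taken between the separate, relaxed molecules of the two sides: that is either member's reaction energy; only the kind of energy changes; level and medium stay B3LYP-D3(BJ)/def2-SVP and the gas phase; the four numbers rest on the structures optimised at B3LYP-D3(BJ)/def2-SVP, on which the harmonic frequencies are computed at the same level; a difference of 1.0 kcal/mol or less is too close to call; above that, the lower reaction energy is the more negative or less positive one; in the free energies the temperature is 298.15 K and each molecule is an ideal gas at 1 atm; where two molecules become one, the free motion of two is traded for vibration in one, and the entropy so lost puts the reaction energy in free energy above the electronic one.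

The phenoxy member has a reaction energy of -24.3 kcal/mol in electronic energy, the trifluoromethyl member one of -33.5 kcal/mol, so that the trifluoromethyl member lies 9.2 kcal/mol lower.

For the reaction energy in free energy the calculation returns -4.3 kcal/mol for the phenoxy member and -13.4 kcal/mol for the trifluoromethyl member, so that the trifluoromethyl member lies 9.1 kcal/mol lower.

On paper, the trifluoromethyl member's reaction forwards and the phenoxy member's backwards add up to an exchange, whose energy is the trifluoromethyl member's reaction energy less the phenoxy member's.

The step from electronic energy to free energy changes the reaction energy of the phenoxy member by +20.0 kcal/mol and that of the trifluoromethyl member by +20.1 kcal/mol; that takes the difference from -9.2 kcal/mol to -9.1 kcal/mol: a change of 0.1 kcal/mol.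

Within the class (824 counted pairs from 468 reactions), a reaction energy shifts by 19.7 kcal/mol in the median, a difference by 0.4 kcal/mol (sizes only); eight in ten differences change by 0.8 kcal/mol at most; 551 pairs can be ranked in electronic energy, and in free energy the ranking is unchanged in 498, reversed in 3 and lost, as too close, in 50; this pair was itself counted.

In the case of one more pair from this class, the difference in electronic energy is kept as the estimate in free energy, with 0.8 kcal/mol either way covering eight cases out of ten; in 498 of the 551 ranked pairs the lower member stays the same; the 0.4 kcal/mol of a difference compares with 19.7 kcal/mol for a reaction energy on its own: at least double; agreement between the two settings is counted; the accuracy of the harmonic treatment is a separate matter.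

Held against that rule, this pair's difference changes by 0.1 kcal/mol, within the rule's 0.8 kcal/mol; in electronic energy as in free energy, the lower reaction energy belongs to the trifluoromethyl member.

How often such an estimate holds was counted on some computed cases of the class; for further cases it may hold less often.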